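`C[C@H:1]1[CH:5]=[CH:3][CH2:2][N:7]=[N:8]1>>C/[CH:1]=[CH:5]\[CH:3]=[CH2:2].[N:7]#[N:8]`

`Clc1cccc([C@@H:1]2[CH:5]=[CH:3][CH2:2][N:7]=[N:8]2)c1>>Clc1cccc(/[CH:1]=[CH:5]\[CH:3]=[CH2:2])c1.[N:7]#[N:8]`

Taken from left to right as drawn, each of the two reactions is a retro-Diels-Alder loss of dinitrogen from a 3,6-dihydropyridazine to a diene.

The two structures differ in one group: the methyl member carries a methyl group where the 3-chlorophenyl member carries a 3-chlorophenyl group. On the left-hand side of each reaction stands one molecule, a six-membered ring with two neighbouring nitrogen atoms. Its atoms in order are C1, C5, C3, C2, N7 and N8, and N8 closes back onto C1. The ring has two double bonds, C5-C3 between carbons and N7-N8 between the nitrogens. On the right-hand side stand two molecules, an open-chain diene and dinitrogen. The diene chain reads C1, C5, C3, C2. In both reactions C1-N8 and C2-N7 break, so the ring is open and the two nitrogens form a molecule of their own. C1-C5 and C3-C2 each rise to a double bond, C5-C3 drops to a single bond, and N7-N8 is a triple bond on the right. The changed group stands directly on an atom whose bonds change. On the left that atom, C1, is the ring carbon bonded to N8; on the right C1 is one end of the diene, and C2 is the bare methylene end. The chlorine of the 3-chlorophenyl member stands on the phenyl ring, meta to the carbon bonded to C1.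

The four reaction energies are electronic energies, computed for the gas phase; both reaction energies are defined alike: the difference between the separate, relaxed molecules of the two sides, with the left-hand side subtracted; a difference of 1.0 kcal/mol or less is too close to call; above that, the lower reaction energy is the more negative or less positive one; reactants and products keep the structures optimised at B3LYP-D3(BJ)/def2-SVP, at whichever level their energy is computed.

The methyl member has a reaction energy of -33.0 kcal/mol at B3LYP-D3(BJ)/def2-SVP, the 3-chlorophenyl member one of -34.8 kcal/mol; the difference comes to 1.8 kcal/mol, and the lower value belongs to the 3-chlorophenyl member.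

For the reaction energy at B3LYP-D3(BJ)/def2-TZVP the calculation returns -38.9 kcal/mol for the methyl member and -41.0 kcal/mol for the 3-chlorophenyl member; the difference comes to 2.1 kcal/mol, and the lower value belongs to the 3-chlorophenyl member.

The 3-chlorophenyl member's reaction energy less the methyl member's equals the energy of an exchange on paper, in which the 3-chlorophenyl member's reaction runs forwards and the methyl member's backwards.

From B3LYP-D3(BJ)/def2-SVP to B3LYP-D3(BJ)/def2-TZVP, -5.9 kcal/mol is the shift of the methyl member's reaction energy and -6.2 kcal/mol that of the 3-chlorophenyl member's: the difference goes from -1.8 kcal/mol to -2.1 kcal/mol, a change of 0.3 kcal/mol.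

For 315 counted pairs from 253 reactions of the class, a pair's difference changes by a median of 0.3 kcal/mol, against 6.1 kcal/mol for a reaction energy alone, both as sizes; in eight pairs out of ten the change is 0.7 kcal/mol or less; a lower member is named at B3LYP-D3(BJ)/def2-SVP in 240 pairs; at B3LYP-D3(BJ)/def2-TZVP that member stays lower in 224, gives way in none, and the call is too close in 16; this pair is one of the pairs counted for the class.

For one more pair from the class, take the difference as it stands at B3LYP-D3(BJ)/def2-SVP and use that value at B3LYP-D3(BJ)/def2-TZVP: eight pairs out of ten stay within 0.7 kcal/mol; in 224 of the 240 ranked pairs the lower member stays the same; a difference changes by 0.3 kcal/mol in the median, a reaction energy on its own shifts by 6.1 kcal/mol: at least twice as much; the 0.7 kcal/mol reflects how the differences scatter, not how accurate either level is.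

In this pair the difference changes by 0.3 kcal/mol, within the rule's 0.7 kcal/mol; and the 3-chlorophenyl member keeps the lower reaction energy from B3LYP-D3(BJ)/def2-SVP to B3LYP-D3(BJ)/def2-TZVP.

How often such an estimate holds was counted on some computed cases of the class; for further cases it may hold less often.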